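`C/[N:3]=[CH:4]/[C:6](C(F)(F)F)=[C:9](/C)[CH3:5]>>C[NH:3]/[CH:4]=[C:6](/C(F)(F)F)[C:9](C)=[CH2:5]`

`CC(C)[C:6](/[CH:4]=[N:3]/C)=[C:9](\C)[CH3:5]>>CC(C)/[C:6](=[CH:4]/[NH:3]C)[C:9](C)=[CH2:5]`

The two reactions drawn here belong to one class: read from left to right, each is a [1,5] sigmatropic shift of hydrogen from a methyl group, cis to the imine carbon and facing the lone pair of nitrogen, to the nitrogen of a 1-azadiene, giving a dienamine.

One group separates the two structures: the substituent on C6 is a trifluoromethyl group in the trifluoromethyl member and an isopropyl group in the isopropyl member. Everything else is drawn alike. Each reactant is an azadiene with a methyl group on N3. N3 is double-bonded to C4, which carries one hydrogen and is joined to C6. C6 is double-bonded to C9, and C9 carries two methyl groups; the carbon of the reacting one is C5, which holds H5. In both members H5-N3 forms and H5-C5 breaks. C5-C9 rises to a double bond, C9-C6 drops to a single bond, C6-C4 rises to a double bond, and C4-N3 drops to a single bond. The changed group stands on an atom that has no bond to H5 at either end of the reaction: C6 neighbours C4 and C9 and lies two bonds from N3 and two from C5. Each product is a dienamine with H5 and the methyl group on N3, a methylene end at C5, and the trifluoromethyl or isopropyl group on C6.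

A barrier means, for both members, the height above the reactant at its lowest located minimum; gaps of 1.0 kcal/mol or less are left uncalled; both kinds of energy are computed on one set of geometries, optimised at B3LYP-D3(BJ)/def2-SVP, with the harmonic frequencies from there; the numbers compared are barriers at B3LYP-D3(BJ)/def2-SVP in the gas phase; the zero-point-corrected energy is the electronic energy plus the zero-point energy of the harmonic vibrations.

In electronic energy the calculation gives 21.6 kcal/mol for the trifluoromethyl member and 24.0 kcal/mol for the isopropyl member: the trifluoromethyl member has the lower barrier, by 2.4 kcal/mol.

The trifluoromethyl member's barrier stands at 18.8 kcal/mol and the isopropyl member's at 21.2 kcal/mol in the zero-point-corrected energy: the trifluoromethyl member has the lower barrier, by 2.4 kcal/mol.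

Between electronic energy and the zero-point-corrected energy the two barriers move by -2.8 kcal/mol (the trifluoromethyl member) and -2.8 kcal/mol (the isopropyl member); the gap, the isopropyl member's barrier less the trifluoromethyl member's, stays at +2.4 kcal/mol: unchanged to the tenth.

Among 59 counted pairs that 47 reactions of the class form, a barrier's move has a median size of 2.8 kcal/mol, a gap's move one of 0.1 kcal/mol, and eight of ten gaps move by no more than 0.2 kcal/mol; counted over the 44 pairs whose gap is called in electronic energy: the same order in the zero-point-corrected energy in 43, the other order in none, too close to call in 1; the count takes in this pair too.

If a further pair of this class is in question, the estimate of the gap in the zero-point-corrected energy is the gap in electronic energy, to within 0.2 kcal/mol in eight cases of ten; the barriers themselves move at least twice as far: 2.8 kcal/mol in the median against 0.1 kcal/mol; what is counted is what the change of the kind of energy does to a pair's gap, not the error of the harmonic treatment.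

Here the gap moves by 0.0 kcal/mol, which is within the allowance of 0.2 kcal/mol; the trifluoromethyl member has the lower barrier in electronic energy and in the zero-point-corrected energy alike: the order holds.

How often such an estimate holds was counted on some computed cases of the class; for further cases it may hold less often.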